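The forecaster could see two drawn molecules, the list of bonds that change, and the setting of the calculation; it could see no energy, no distance and no bond order. What stands in the drawings is this: partner A is `[O-:6][N+:7]#[C:8]Cl`, which bears O6, N7 and C8, and partner B is `[CH2:3]=[C:2](CO)C(=O)OC`, which bears C2 and C3. The labelled reaction is `Cl[C:8]#[N+:7][O-:6].COC(=O)[C:2](CO)=[CH2:3]>>COC(=O)[C@@:2]1(CO)[C:8](Cl)=[N:7][O:6][CH2:3]1`. In partner A the oxygen O6 carries a formal negative charge, the nitrogen N7 a formal positive charge, and the carbon C8 bears the chlorine. In partner B the carbon C2 bears both the methyl ester group and the hydroxymethyl group, while C3 is a terminal methylene carbon. The bond C8-C2 forms. The bond O6-C3 forms. These two new bonds close a ring of five atoms in the product `COC(=O)[C@:2]1(CO)[CH2:3][O:6][N:7]=[C:8]1Cl`, and C2 ends up with four carbon neighbours. In the drawings C8-N7 drops to a double bond and C2-C3 drops to a single bond.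

From these structures the forecaster reasoned that no bond is broken outright and that the two pi systems only rehybridise while the new sigma bonds grow. It reasoned that the step should therefore release energy, and that the transition state should lie on the reactant side. The forecaster thought that the oxygen end of the dipole would be its nucleophilic end, and that the ester group would leave the alkene poor in electrons with its largest empty lobe on the methylene carbon. That pairing was expected to help the reaction along. The forecaster argued that the doubly substituted carbon, on its way to becoming quaternary, should give the carbon-carbon contact the tighter distance, and that the oxygen-carbon contact should stay more open. The forecaster assumed that the chlorine and the ester group would both bring the barrier down relative to a pairing lacking such groups. The s-trans arrangement of the unsaturated ester was expected to keep the ester conjugated with the alkene while the dipole approaches.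

The geometry of the saddle point comes first, where the reacting atoms form a ring of five atoms and the ester carbonyl lies s-trans to the reacting C2-C3 double bond. For the carbon-carbon contact the optimised structure has C8-C2 measuring 2.33 Å at the transition state. The forecast of 2.20 Å for C8-C2 came out 0.13 Å too short, which counts as a hit. The second contact appears with O6-C3 measuring 2.20 Å. As to this oxygen-carbon distance, the forecast of 2.42 Å for O6-C3 came out 0.22 Å too long. The guess that the carbon-carbon contact would be the tighter of the two did not hold. At the other end of the reaction the two distances settle: the calculation finds C8-C2 measuring 1.52 Å at the product end of the path and O6-C3 measuring 1.44 Å.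

How far the electrons have moved is a separate question from the distances, and it needs a convention: charges are IAO charges and bond orders are Wiberg bond orders in the IAO basis, at B3LYP-D3(BJ)/def2-SVP. In these terms, the bond order of C8-C2 at the transition state, 0.22, and that of O6-C3, 0.26, are about the same. Against the product values, C8-C2 has covered 23% of the way to its product bond order at the transition state, and O6-C3 has covered 27% of the way to its product bond order. The course of the whole path is described by two findings: the path runs in one stage, and along the path O6-C3 and C8-C2 change together. The bonds already present in the partners are also caught in mid-change, with a C8-N7 bond order of 2.07 at the transition state and a C2-C3 bond order of 1.58. Averaged over the new bonds, on average the two forming bonds stand at 25% of their change in bond order. On the position of the saddle point along the path, the blind forecast that the transition state would be early holds: this is an early transition state.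

The energies remain, and they too need a convention: barriers are counted from the separated molecules; unless something else is named they are given in electronic energy, in the gas phase, at ωB97M-V/def2-TZVP//B3LYP-D3(BJ)/def2-SVP. Bringing each partner into the shape it has at the saddle point has a price, and the electronic distortion energy of partner A at B3LYP-D3(BJ)/def2-SVP in the gas phase, 14.9 kcal/mol, is larger than that of partner B, 4.0 kcal/mol. Set against this cost is an electronic interaction energy of -17.4 kcal/mol between the two distorted partners at the transition state at B3LYP-D3(BJ)/def2-SVP in the gas phase. The frontier orbitals of the two partners give two pairings, of which the gap from the HOMO of partner B to the LUMO of partner A at B3LYP-D3(BJ)/def2-SVP, 6.7 eV, is larger than the gap from the HOMO of partner A to the LUMO of partner B at B3LYP-D3(BJ)/def2-SVP, 5.6 eV. The product side is reached with a reaction energy in electronic energy between the separate, relaxed molecules of the two sides at ωB97M-V/def2-TZVP//B3LYP-D3(BJ)/def2-SVP in the gas phase that comes to -56.8 kcal/mol. The height of the saddle point depends on the functional applied to the same geometries: the barrier in electronic energy above the separated molecules in the gas phase, always with the saddle point and the minima on both sides as optimised at B3LYP-D3(BJ)/def2-SVP, comes to 1.4 kcal/mol at B3LYP-D3(BJ)/def2-SVP, 8.2 kcal/mol at B3LYP/6-31G(d), 2.0 kcal/mol at PBE0-D3(BJ)/def2-SVP, 10.4 kcal/mol at ωB97X-D/def2-TZVP and 7.1 kcal/mol at ωB97M-V/def2-TZVP. Against the last of these values, the blind forecast of 11.5 kcal/mol for the barrier in electronic energy above the separated molecules at ωB97M-V/def2-TZVP//B3LYP-D3(BJ)/def2-SVP in the gas phase came out 4.4 kcal/mol too high.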